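Look at the reactant, `N/[C:5](=[CH:4]/O)[CH2:1][CH:6]=O`, before you think about any energy. C5 carries an amino group and is doubly bonded to C4, and C4 carries a hydroxyl group. On the other side of C5 sits the methylene carbon C1, and C1 holds the aldehyde carbon C6. Now look at the product, `N[C:5]([C@H:4](O)[CH:6]=O)=[CH2:1]`. Where has the aldehyde group gone? It stands on C4, next to the hydroxyl group, and C1 is a terminal methylene end.

So what has to happen? Read the bonds one at a time. C4-C6 forms. C1-C6 breaks. C1-C5 rises to a double bond. C5-C4 drops to a single bond. The aldehyde group moves from one end of a three-carbon unit to the other end, and the double bond shifts across in the opposite direction. Which atoms take part? C1, C5, C4 and C6, and at the saddle point these reacting atoms form a ring of four atoms.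

Now you need an energy, and an energy always belongs to a convention, so let me state ours: what follows is electronic energy at B3LYP-D3(BJ)/def2-SVP in the gas phase wherever nothing else is named, with each barrier counted from the minimum at the reactant end of the path. The saddle point and the minima on both sides of it were optimised at that level, and every other level you will hear about is a single point on those structures.

How high is the climb at the level of the geometries? The calculation gives a barrier of 42.0 kcal/mol in electronic energy above the minimum at the reactant end of the path at B3LYP-D3(BJ)/def2-SVP in the gas phase. And where does the path end? The product end shows a reaction energy in electronic energy between the minima at the two ends of the path at B3LYP-D3(BJ)/def2-SVP in the gas phase that comes to -0.9 kcal/mol.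

What does the number become when the level changes? Take the next level by name. Here the result is a barrier of 41.4 kcal/mol in electronic energy above the minimum at the reactant end of the path at M06-2X/def2-TZVP//B3LYP-D3(BJ)/def2-SVP in the gas phase. Set against the starting level, going from B3LYP-D3(BJ)/def2-SVP to M06-2X/def2-TZVP//B3LYP-D3(BJ)/def2-SVP, in electronic energy in the gas phase, moves the barrier, counted from the minimum at the reactant end of the path, by 0.5 kcal/mol, which counts as about the same. For the two ends of the path you get a reaction energy in electronic energy between the minima at the two ends of the path at M06-2X/def2-TZVP//B3LYP-D3(BJ)/def2-SVP in the gas phase that comes to -2.8 kcal/mol.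

One level remains. It yields a barrier of 41.6 kcal/mol in electronic energy above the minimum at the reactant end of the path at ωB97M-V/def2-TZVP//B3LYP-D3(BJ)/def2-SVP in the gas phase. Between the end points it returns a reaction energy in electronic energy between the minima at the two ends of the path at ωB97M-V/def2-TZVP//B3LYP-D3(BJ)/def2-SVP in the gas phase that comes to -2.9 kcal/mol. As for the difference from where you began, going from B3LYP-D3(BJ)/def2-SVP to ωB97M-V/def2-TZVP//B3LYP-D3(BJ)/def2-SVP, in electronic energy in the gas phase, moves the barrier, counted from the minimum at the reactant end of the path, by 0.3 kcal/mol, which counts as about the same.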